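Which carbon of the alkene ends up on the nitrogen when these two molecules join, and what does each route look like on the way there?

Start with what both routes have in common. They begin from the same two molecules. In the nitrile imine `CC[C:1]#[N+:2][N-:4]C`, C1 carries an ethyl group and is joined by a triple bond to N2, which bears the formal plus charge. N4, with its methyl group and the formal minus charge, is bonded to N2. In the alkene `CC[C:8](C)=[CH2:9]`, C8 and C9 are the two carbons of the double bond: C8 carries a methyl and an ethyl group, and C9 is the methylene end. Each route joins C1 and N4 to these two alkene carbons, and a ring of five atoms closes, made of C1, N2, N4, C8 and C9. C8-C9 drops to a single bond and C1-N2 to a double bond in both products.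

The routes part at the pairing. The substituted carbon at nitrogen path is drawn `CC[C:1]#[N+:2][N-:4]C.CC[C:8](C)=[CH2:9]>>CC[C:1]1=[N:2][N:4](C)[C@:8](C)(CC)[CH2:9]1`: C1-C9 forms and N4-C8 forms, which puts C8 on nitrogen. The substituted carbon at carbon path is drawn `CC[C:1]#[N+:2][N-:4]C.CC[C:8](C)=[CH2:9]>>CC[C:1]1=[N:2][N:4](C)[CH2:9][C@:8]1(C)CC`: C1-C8 forms and N4-C9 forms, which puts C8 on C1.

Three things are open. How far have the new bonds come at each transition state? How high is each barrier from the common starting point? And in what do the two transition states differ?

One note before we look at the saddle points: bond orders are Wiberg bond orders in the IAO basis and charges are IAO charges, at B3LYP-D3(BJ)/def2-SVP. Each saddle point holds the reacting atoms in a ring of five atoms. The optimised structures show 2.34 Å for C1-C8 and 2.39 Å for N4-C9 at the transition state of the substituted carbon at carbon path, and 2.32 Å for C1-C9 and 2.51 Å for N4-C8 at the transition state of the substituted carbon at nitrogen path. How do the forming bonds stand against each other? C1-C8 and N4-C9 are about equally far along at the transition state of the substituted carbon at carbon path. And where on the way to the products do the saddle points stand? The transition state is early in both paths.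

Now the heights. Read every energy as electronic energy at ωB97M-V/def2-TZVP on geometries from B3LYP-D3(BJ)/def2-SVP in the gas phase unless the sentence names something else, and every barrier as measured from the separated molecules. In the calculation, going from the substituted carbon at carbon path to the substituted carbon at nitrogen path lowers the barrier in electronic energy above the separated molecules at ωB97M-V/def2-TZVP//B3LYP-D3(BJ)/def2-SVP in the gas phase by 2.2 kcal/mol, from 9.1 kcal/mol to 6.9 kcal/mol. The substituted carbon at nitrogen path is favoured over the substituted carbon at carbon path, of the paths computed.

What of the products? The two rings differ in where C8 sits, and the reaction energy in electronic energy between the separate, relaxed molecules of the two sides at ωB97M-V/def2-TZVP//B3LYP-D3(BJ)/def2-SVP in the gas phase on the substituted carbon at carbon path, -69.6 kcal/mol, and that on the substituted carbon at nitrogen path, -70.4 kcal/mol, are about the same.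

Next come the charges at the saddle points, atom by atom. Starting at the carbon end of the nitrile imine, the charge on C1 at the transition state of the substituted carbon at carbon path, 0.02 e, and that at the transition state of the substituted carbon at nitrogen path, 0.03 e, are about the same. On the methylated nitrogen, the charge on N4 at the transition state of the substituted carbon at nitrogen path, -0.25 e, is more negative than that at the transition state of the substituted carbon at carbon path, -0.22 e. The alkene carbons show C8 with a charge of 0.01 e at the transition state of the substituted carbon at carbon path and C9 with a charge of -0.30 e. The same two atoms show C8 with a charge of 0.04 e at the transition state of the substituted carbon at nitrogen path and C9 with a charge of -0.33 e.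

And the two barriers at the level of the geometries themselves? The barrier in electronic energy above the separated molecules at B3LYP-D3(BJ)/def2-SVP in the gas phase on the substituted carbon at nitrogen path, 3.0 kcal/mol, is lower than that on the substituted carbon at carbon path, 5.3 kcal/mol.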